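Bonds to deal with in `O=[C:2]=[CH:5]F.C1CO[CH:4]=[CH:7]C1>>O=[C:2]1[C@H:5](F)[C@@H:4]2OCCC[C@H:7]12`: C5-C4 forms, C2-C7 forms, and nothing breaks outright. C5-C2 drops to a single bond. C7-C4 drops to a single bond. Now the molecules. On the left stands `O=C=CF`, labelled `O=[C:2]=[CH:5]F`: a chain of oxygen, C2 and C5, with a fluorine on C5. Its partner is `C1=COCCC1`, labelled `C1CO[CH:4]=[CH:7]C1`. This one is a ring of six atoms, five carbons and one oxygen, with one carbon-carbon double bond in it. The product is `O=C1[C@H]2CCCO[C@H]2[C@H]1F`, labelled `O=[C:2]1[C@H:5](F)[C@@H:4]2OCCC[C@H:7]12`, and it holds two rings sharing one edge, a ring of four atoms and a ring of six. As drawn, from left to right, this step is a [2+2] cycloaddition of a ketene with an alkene to a cyclobutanone.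

Note to self: read the atoms one at a time. C2 is the central carbon of the ketene, double-bonded to its oxygen and to C5, and it carries no hydrogen. C5 is the end carbon of the ketene, and it bears one hydrogen and the fluorine. In the alkene, C4 bears one hydrogen and is bonded directly to the ring oxygen. C7 bears one hydrogen and is bonded to a ring methylene group. The two alkene carbons differ in their neighbours: oxygen on C4, carbon on C7.

The pairing in the drawn product joins the fluorine-bearing C5 to the oxygen-bearing C4, and the carbonyl carbon C2 to C7. The new ring runs from C2 to C5 to C4 to C7 and back to C2, and C7-C4 is the edge it shares with the oxygen ring. Going through the product: C2 holds the carbonyl oxygen, C5 and C7. C5 holds the fluorine, a hydrogen, C2 and C4. C4 holds the ring oxygen, a hydrogen, C5 and C7. C7 holds a hydrogen, the ring methylene group, C2 and C4. The three methylene groups of the oxygen ring come through as drawn, and the ring oxygen stays on C4. The drawn product also fixes the configuration at C5, C4 and C7.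

At B3LYP-D3(BJ)/def2-SVP in the gas phase: electronic energies, counted from the complex of the two partners; a bond's progress is the share made of its change in Wiberg bond order between the path's two ends. The step has a barrier of 4.8 kcal/mol and a reaction energy of -27.1 kcal/mol. The saddle point in numbers: C5-C4 2.76 Å (bond order 0.09) and C2-C7 1.93 Å (bond order 0.45). 28%: so far, on the mean, the two forming bonds have come at the saddle point; over 53 steps of the class, computed alike, the median is 41%, and the middle eight tenths run from 26% to 49%: this step lies inside that span. Halved at the median of their reaction energies, -28.4 kcal/mol, these steps show a median of 30% at the saddle points of the more downhill half and of 47% in the other half: in this class the bonds have come less far at the saddle points of the more downhill steps; this step is of the less downhill half. Three classes, computed alike and ordered by their median reaction energies, each with that median and, behind it, the median of how far the bonds have come at its saddle points: a Diels-Alder reaction with an alkyne as the dienophile, 78 steps: -54.9 kcal/mol, 29%; this step's class, 53 steps: -28.4 kcal/mol, 41%; a loss of dihydrogen from a cyclohexa-1,4-diene to an arene, 45 steps: -3.4 kcal/mol, 47%. Over the steps of this step's class the bond in C5-C4's place is the further along at the saddle point in 0 of every 100, the one in C2-C7's place in 100; in 0 the two are level or no call can be made; in this step C2-C7 is the further along.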